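`CC[C:6]#[N+:4][CH2-:2].C[Se][CH:7]=[CH2:8]>>CC[C:6]1=[N:4][CH2:2][C@H:7]([Se]C)[CH2:8]1`

`CC[C:6]#[N+:4][CH2-:2].CC(=O)O[CH:7]=[CH2:8]>>CC[C:6]1=[N:4][CH2:2][C@@H:7](OC(C)=O)[CH2:8]1`

Read from left to right, both reactions drawn here are of one class: each is a 1,3-dipolar cycloaddition of a nitrile ylide to an alkene.

The single change between the two structures is the group on C7: the methylseleno member carries a methylseleno group there, bound through selenium, and the acetoxy member carries an acetoxy group, bound through its ester oxygen. That group stands directly on a reacting atom: C7 gains a new bond to C2. Everything else is shared. The ylide is the same molecule in both members: C6 bears an ethyl group and is triply bonded to N4, and the formally positive N4 is bound to C2, a formally negative methylene carbon. The alkene partner is methyl vinyl selenide in the methylseleno member and vinyl acetate in the acetoxy member; in each, C8 is the terminal methylene carbon and C7 the substituted one. Two bonds form, C6-C8 and C2-C7, and no bond breaks. C8-C7 drops to a single bond, and the triple bond of the ylide is drawn as a double bond in the products. Each product is a five-membered ring holding one nitrogen. Around the ring the atoms run C6, N4, C2, C7, C8, with the ethyl group still on C6 and C7 now a stereocentre bearing one hydrogen.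

A barrier means, for both members, the height above the separated molecules; the geometries come from B3LYP-D3(BJ)/def2-SVP for both kinds of energy, the harmonic frequencies from the same level; every barrier below is computed at B3LYP-D3(BJ)/def2-SVP in the gas phase; at 1.0 kcal/mol or less a gap counts as too close to call; 298.15 K and 1 atm, ideal gas, are the conditions of the free energies; two freely moving molecules have become one body at the saddle point, which trades translation and rotation for vibration, and the free energy counts this trade where the electronic energy does not.

The barriers in electronic energy are 2.3 kcal/mol for the methylseleno member and 3.1 kcal/mol for the acetoxy member: the two lie 0.8 kcal/mol apart, too close to call.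

In free energy the calculation gives 14.7 kcal/mol for the methylseleno member and 15.9 kcal/mol for the acetoxy member: the methylseleno member has the lower barrier, by 1.2 kcal/mol.

With the change of the kind of energy the methylseleno member's barrier moves by +12.4 kcal/mol and the acetoxy member's by +12.8 kcal/mol; taken as the acetoxy member's barrier less the methylseleno member's, the gap is +0.8 kcal/mol in electronic energy and +1.2 kcal/mol in free energy, a move of 0.4 kcal/mol.

Over 84 counted pairs, made of 96 reactions of this class, 13.1 kcal/mol is the median size of a barrier's move and 0.3 kcal/mol that of a gap's; eight of ten gaps move by 0.7 kcal/mol or less; where the gap is called in electronic energy, in 57 pairs, the order holds in free energy in 55, turns in none and is too close to call in 2; the class's count takes in this pair too.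

With a further pair of the class in view, the gap in electronic energy carries over to free energy as it is, within 0.7 kcal/mol in eight cases of ten; the barriers themselves move at least twice as far: 13.1 kcal/mol in the median against 0.3 kcal/mol; these numbers are on the change of the kind of energy alone, not on how true the harmonic treatment is.

This pair's gap moves by 0.4 kcal/mol, within the allowance of 0.7 kcal/mol; too close to call in electronic energy, the pair's order is called in free energy: the methylseleno member has the lower barrier.

How often such an estimate holds was counted on some computed cases of the class; for further cases it may hold less often.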